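`CO[C:6]([O:8][CH2:5][C:7](C)=[CH2:2])=[S:9]`

C6 carries a methoxy group, O8 and, by a double bond, S9. O8 is joined to the methylene carbon C5, and C5 to C7, which bears a methyl group and, by a double bond, the methylene carbon C2. In full, with these labels: `CO[C:6]([O:8][CH2:5][C:7](C)=[CH2:2])=[S:9]>>CO[C:6](=[O:8])[S:9][CH2:2][C:7](C)=[CH2:5]`.

The step drawn here, read from left to right, is a [3,3] rearrangement of an O-allylic thiono compound to the S-allylic thiolo compound, drawn as one step.

Which bonds are made and lost? S9-C2 forms, and O8-C5 breaks.

What becomes of the two double bonds of the reactant? C6-O8 rises to a double bond and S9-C6 drops to a single bond. C5-C7 rises to a double bond and C7-C2 drops to a single bond.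

What stands at the two ends of the chain in the product? C2 is a methylene carbon on S9, and C5 is a terminal methylene carbon.

No structure was relaxed in a solvent model: each such model acts on the gas-phase geometries as they are; barriers are told in electronic energy, at B3LYP-D3(BJ)/def2-SVP; a barrier is counted from the reactant at its lowest located minimum.

This step has a barrier of 27.1 kcal/mol in the gas phase and one of 24.8 kcal/mol in a conductor-like polarizable continuum model of acetonitrile: the change of medium shifts the barrier by -2.3 kcal/mol.

Looking at all 367 counted steps of this class, the shift of the barrier has -1.6 kcal/mol as its median and -2.5 kcal/mol to -0.5 kcal/mol as the span of eight in ten; this step, itself counted, lies within that span.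

For a further step that belongs to this class, take 1.6 kcal/mol off the value in the gas phase, and the result estimates that step's barrier in the conductor-like model of acetonitrile, in most cases within 1.1 kcal/mol (so far does the span reach from its median); such a margin leaves the continuum model's own error aside; more than half of the median shift is margin here (1.1 kcal/mol of 1.6 kcal/mol): the direction carries to a further step, the size much less so.

Worked through for this step, 27.1 kcal/mol less 1.6 kcal/mol equals 25.5 kcal/mol; in the conductor-like model of acetonitrile the calculation finds 24.8 kcal/mol, and that leaves 0.7 kcal/mol, inside the margin; the barrier in the gas phase, left as it is, lies 2.3 kcal/mol from the value computed in the conductor-like model of acetonitrile.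

How often such an estimate holds was counted on some computed cases of the class; for further cases it may hold less often.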